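In `CC(C)(C)[S@:1](=[O:7])[S:5][CH2:6]c1cc(F)cc(F)c1>>CC(C)(C)[S:1][OH:7].Fc1cc(F)cc([CH:6]=[S:5])c1` one bond has to be made and two have to be broken: H6-O7 forms, H6-C6 breaks and S5-S1 breaks. As drawn, from left to right, this step is a syn elimination of a thiosulfinate over five centres, giving a thiocarbonyl compound and a sulfenic acid. The reactant, `CC(C)(C)[S@:1](=[O:7])[S:5][CH2:6]c1cc(F)cc(F)c1`, carries three groups at S1: O7, drawn with a double bond; S5, drawn with a single bond; and a carbon that bears three methyl groups. S1 is drawn as a stereocentre. S5 has two neighbours, S1 and C6. C6 is a methylene carbon: it holds H6, a second hydrogen, S5 and a benzene ring. That benzene ring bears a fluorine at each of the two positions meta to its attachment to C6. In the reactant, the connection from O7 to C6 runs through S1 and S5. H6 passes from C6 to O7, and S5 leaves S1. The sulfenic acid, `CC(C)(C)[S:1][OH:7]`, has the carbon and O7 as the neighbours of S1, and O7 carries the former H6. S1-O7 drops to a single bond. The thiocarbonyl compound, `Fc1cc(F)cc([CH:6]=[S:5])c1`, has C6 joined to S5, to the second hydrogen and to the benzene ring, and S5 has C6 as its one neighbour. C6-S5 rises to a double bond. At the saddle point the reacting atoms S1, O7, H6, C6 and S5 form a ring of five atoms. Each barrier stands above the reactant at its lowest located minimum; a solvent model enters by single points alone, on the geometries optimised in the gas phase; all barriers rest on electronic energies from B3LYP-D3(BJ)/def2-SVP. This step's barrier is 15.3 kcal/mol in a conductor-like polarizable continuum model of acetonitrile and 14.8 kcal/mol in the SMD (solvation model based on density) continuum model of acetonitrile: the change of model shifts the barrier by -0.5 kcal/mol. Among the steps counted for the class, 96 in all, the barrier shifts by a median of -0.5 kcal/mol, in eight of ten steps by -0.7 kcal/mol to -0.3 kcal/mol; this step, itself counted, lies within that span. If a further step of this class is in question, take 0.5 kcal/mol off its barrier in the conductor-like model of acetonitrile to estimate the one in the SMD model of acetonitrile, the margin being 0.2 kcal/mol (so far does the span reach from its median); that margin is on the change of model alone. Put to this step, the rule gives 15.3 kcal/mol less 0.5 kcal/mol, or 14.8 kcal/mol: to the tenth the barrier computed in the SMD model of acetonitrile; without the 0.5 kcal/mol of the rule the gap is 0.5 kcal/mol. A basis as small as def2-SVP describes oxidised sulfur poorly. On the same geometries the more reliable ωB97M-V/def2-TZVP puts this step's gas-phase barrier 9.4 kcal/mol higher than B3LYP-D3(BJ)/def2-SVP does.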